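The forecaster thought first of a three-membered ring that would open while a substituent shifts from one ring carbon to its neighbour. Before retelling the rest, here is what I can read off the drawing myself. The reactant is `[H]/N=[C:4]1\[N:5](O)[C:3]1(C)[NH:7]O`. C3, C4 and N5 make up the three-membered ring. C4 carries an exocyclic imine nitrogen, N5 carries a hydroxyl group, and C3 carries a methyl group plus the hydroxylamino group, attached through N7. The product is `[H]/N=[C:4](\[C:3](C)=[N:5]\O)[NH:7]O`, a single open-chain molecule. Setting the two drawings side by side: N7-C3 breaks, C4-N5 breaks, N7-C4 forms, and C3-N5 rises to a double bond. The reacting atoms C3, C4, N5 and N7 form a ring of four atoms at the transition state.

Now the forecast. The forecaster pictured the electron flow as heterolytic, with N5 expected to keep the pair of the opening ring bond. It reasoned that C4 would then be left short of electrons, and that the imine nitrogen and the lone pair on N7 should cover the deficit. The forecaster thought that C3 would likewise run short as N7 departs, and that the lone pair on N5 should fold in toward C3. The forecaster expected the product to be the more stable side, since the small ring would be gone and two conjugated double bonds would be present. It argued that this should pull the transition state toward the reactant side, while the reorganisation of three bonds was thought to push back against that. The position guessed was central. On the barrier, the forecaster reasoned that a bridging nitrogen would have to be partly bonded to both carbons with the ring bond partly open, which it judged to be costly but not prohibitive in the gas phase. On geometry, the forecaster expected N7 to be well stretched away from C3 and at a slightly greater distance from C4.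

Next, the saddle point as calculated. The geometry has 1.60 Å for N7-C3 and 2.44 Å for C4-N5 and 1.61 Å for N7-C4 at the transition state. Setting the ring bond against the leaving bond, N7-C3 at the transition state, 1.60 Å, is shorter than C4-N5, 2.44 Å. For what follows, by bond order is meant the Wiberg bond order in the IAO basis, by charge the IAO charge, at B3LYP-D3(BJ)/def2-SVP on the data set's geometries. The calculation gives a bond order of 0.71 for N7-C3 at the transition state and a bond order of 0.70 for N7-C4. For the ring bond it gives a bond order of 0.20 for C4-N5, and for the bond to the future oxime nitrogen a bond order of 1.28 for C3-N5. On how much each has changed: C4-N5 has made 82% of its change in bond order, and N7-C3 has made 29% of its change in bond order. For the new bond, N7-C4 has made 59% of its change in bond order. Averaged, the three forming and breaking bonds have made 57% of their change in bond order on average. The charges found are C4 with a charge of 0.17 e and N5 with a charge of -0.39 e. The other two reacting atoms come out as C3 with a charge of 0.25 e and N7 with a charge of -0.07 e.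

A note to self on conventions before the energies: energies are given in electronic energy at B3LYP-D3/TZVP in the gas phase, unless something else is named, and a barrier is counted from the reactant as the data set optimised it on its own. Bond orders and charges are ours, at B3LYP-D3(BJ)/def2-SVP on the geometries of the RGD1 data set; the energies are that set's own, at B3LYP-D3/TZVP; the set assigned the saddle point to this reaction with a trained classifier, and it reports no path followed from it at a DFT level. The data set lists this step in the opposite direction: the side told here as the reactant is the one that it lists as the product, and the barrier told here is counted from the data set's own energies of the saddle point and of that side. The calculation gives a barrier in electronic energy at B3LYP-D3/TZVP in the gas phase (above the reactant as the data set optimised it on its own) that comes to 56.0 kcal/mol. Between the two sides it gives a -42.8 kcal/mol reaction energy in electronic energy at B3LYP-D3/TZVP in the gas phase (between the molecules of the two sides, each as the data set optimised it on its own). For the way back it gives a reverse barrier in electronic energy at B3LYP-D3/TZVP in the gas phase (above the product as the data set optimised it on its own) that comes to 98.8 kcal/mol.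

Now item by item. On the position of the saddle point: the blind forecast that the transition state would be central holds: the saddle point is central. On the leaving bond: the blind forecast of 1.95 Å for N7-C3 at the transition state came out 0.35 Å too long. On the new bond: the forecast of 2.05 Å for N7-C4 came out 0.44 Å too long. On the height: the blind forecast of 33.0 kcal/mol for the barrier in electronic energy at B3LYP-D3/TZVP in the gas phase (above the reactant as the data set optimised it on its own) came out 23.0 kcal/mol too low.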